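The reacting atoms of `CC[C@@H:6](C)[C:3](=O)[CH:8]=[N+:5]=[N-:4]>>CC[C@@H:6](C)[CH:8]=[C:3]=O.[N:5]#[N:4]` carry a diazo group on C8 and a carbonyl oxygen on C3. The step drawn here, read from left to right, is a Wolff rearrangement.

What stands at each reacting atom? C3 is bonded to C6 and to C8. C6 is a stereocentre with one hydrogen, a methyl group and an ethyl group. C8 has one hydrogen and is bonded to N5, which bears the formal positive charge, while the end atom N4 bears the formal negative charge.

What are the molecules on each side? On the left stands one molecule, the diazo ketone `CC[C@@H](C)C(=O)C=[N+]=[N-]`. On the right stand two, the ketene `CC[C@@H](C)C=C=O` and dinitrogen `N#N`.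

Which bonds are gone? C6-C3 breaks and C8-N5 breaks.

Which bonds are new? C6-C8 forms: C6 passes from C3 to C8. C3-C8 rises to a double bond, and N5-N4 is a triple bond in dinitrogen.

One set of geometries, optimised at B3LYP-D3(BJ)/def2-SVP, serves both levels; by reaction energy is meant the difference between the separate, relaxed molecules of the two sides; the energies are electronic, in the gas phase. From M06-2X/def2-TZVP to ωB97M-V/def2-TZVP this step's reaction energy goes from -31.1 kcal/mol to -32.5 kcal/mol; the shift is -1.4 kcal/mol. Among the 110 steps counted for this class, the shift has a median of -1.4 kcal/mol, eight of ten from -1.6 kcal/mol to -1.2 kcal/mol; among those counted, this step lies inside that span. For a further step of this class, the estimate of the reaction energy at ωB97M-V/def2-TZVP is the value at M06-2X/def2-TZVP less 1.4 kcal/mol, usually to within 0.2 kcal/mol, as far as that span reaches from the median; that margin is on the change of level alone. Worked on this step, -31.1 kcal/mol less 1.4 kcal/mol makes -32.5 kcal/mol: the value at ωB97M-V/def2-TZVP, to the tenth.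

How often such an estimate holds was counted on some computed cases of the class; for further cases it may hold less often.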